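A: The forecaster had the structures, the bonds that change, the level and the medium before it, and no number of the calculation. The step as drawn is `C[CH2:9][O:7][O:6][N:1]=[O:4]>>C[CH2:9]/[O+:4]=[N:1]\[O:6][O-:7]`.

B: What can be read off that drawing?

A: An ethyl group stands on O7, at the end of a chain running O7, O6, N1, O4. C9-O7 breaks and C9-O4 forms, so the ethyl carbon passes from one end of the chain to the other. The product carries a positive charge on O4 and a negative charge on O7.

B: How did the forecaster reason from there?

A: The forecaster pictured C9 held on a small cycle between the entering and departing oxygens. It expected a clean linear displacement to be closed to the carbon. It judged such a constrained shift costly, with C9 roughly planar between two partial bonds at a narrow angle.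

B: What did it make of the product?

A: The forecaster thought nothing would spread the negative charge beyond the peroxide link. It expected the step to be uphill. The forecaster concluded that the transition state would be late and would look more like the charged product than the neutral reactant.

B: And the two bonds at that point?

A: The forecaster expected C9-O4 to be fairly short by then and C9-O7 to be stretched a little further. It expected the carbon to lie slightly closer to O4. The forecaster reasoned that the constrained transfer, the loss of one carbon-oxygen bond before the new one was complete and the poorly stabilized charge separation would all add to the barrier. It guessed a figure for the barrier from those three costs.

B: How high is the climb, then?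

A: Energies are given in electronic energy at ωB97M-V/def2-TZVP//B3LYP-D3(BJ)/def2-SVP in the gas phase, unless something else is named, and a barrier is counted from the minimum at the reactant end of the path. The calculation gives a 64.4 kcal/mol barrier in electronic energy above the minimum at the reactant end of the path at ωB97M-V/def2-TZVP//B3LYP-D3(BJ)/def2-SVP in the gas phase. The blind forecast of 42.0 kcal/mol for the barrier in electronic energy above the minimum at the reactant end of the path at ωB97M-V/def2-TZVP//B3LYP-D3(BJ)/def2-SVP in the gas phase came out 22.4 kcal/mol too low.

B: And the two ends of the step?

A: The step comes with a reaction energy in electronic energy between the minima at the two ends of the path at ωB97M-V/def2-TZVP//B3LYP-D3(BJ)/def2-SVP in the gas phase that comes to 44.8 kcal/mol.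

B: Now the geometry of the saddle point.

A: The forming bond appears with C9-O4 measuring 2.00 Å at the transition state. The forecast of 1.95 Å for C9-O4 came out 0.05 Å too short, which counts as a hit. The same bond ends with C9-O4 measuring 1.48 Å at the product end of the path. The breaking bond begins with C9-O7 measuring 1.43 Å at the reactant end of the path and reaches C9-O7 measuring 2.23 Å at the transition state. The forecast of 2.05 Å for C9-O7 came out 0.18 Å too short.

B: What motion carries the atoms across?

A: The saddle point has a single imaginary frequency of 464i cm-1. Of the stretching of the two forming and breaking bonds in the imaginary mode, C9-O4 makes up 64%. The path has a single stage.

B: Next, the electrons on the two oxygens.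

A: By bond order is meant the Wiberg bond order in the IAO basis, by charge the IAO charge, at B3LYP-D3(BJ)/def2-SVP. For the departing oxygen the calculation has O7 with a charge of -0.21 e at the reactant end of the path and O7 with a charge of -0.37 e at the transition state. For the receiving oxygen it has O4 with a charge of -0.19 e at the reactant end of the path and O4 with a charge of -0.24 e at the transition state.

B: What is the look of the transition state?

A: The saddle point shows a C9-O4 bond order of 0.40 beside a C9-O7 bond order of 0.32. C9-O4 has made 46% of its change in bond order. C9-O7 has made 68% of its change in bond order. Within the chain it shows an N1-O4 bond order of 1.56 beside an O6-N1 bond order of 1.20. On average the two forming and breaking bonds stand at 57% of their change in bond order. The blind forecast that the transition state would be late does not hold: this is a central transition state.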